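Start with the bonds that have to be made and broken, and read them off the reaction as drawn: `Cl[C:2]1=[C:8](Cl)[C:9](=[O:5])[C:10](=[O:7])[O:1]1>>[O+:7]#[C-:10].Cl[C:2](=[O:1])[C:8](Cl)=[C:9]=[O:5]`. As drawn, from left to right, this step is a loss of carbon monoxide from a furan-2,3-dione to an alpha-oxoketene. What do you have on the left? A five-membered ring with one oxygen in it. On the right you have two molecules: carbon monoxide, and an open chain with a ketene at one end and an acid chloride at the other. Which bonds are gone? Two break, O1-C10 and C10-C9, and these two tie C10 into the ring. Which bonds are new? You will find none between atoms that were apart on the left. What you get is a change of bond type: O1-C2 rises to a double bond, C9-C8 rises to a double bond, C8-C2 drops to a single bond, and C10-O7 rises to a triple bond. What sits at these atoms? C2 and C8 each bear a chlorine, and C9 and C10 are neighbouring carbonyl carbons, with O5 on C9 and O7 on C10.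

The comparison is of electronic energies in the gas phase; by reaction energy is meant the difference between the separate, relaxed molecules of the two sides; both levels are run on one set of geometries, from B3LYP-D3(BJ)/def2-SVP. At B3LYP-D3(BJ)/def2-SVP this step's reaction energy is 11.8 kcal/mol; at B3LYP-D3(BJ)/def2-TZVP it is 6.1 kcal/mol, a shift of -5.7 kcal/mol. Among the 350 steps counted for this class, the same change of level shifts the reaction energy by -6.6 kcal/mol in the median, by -7.7 kcal/mol to -6.1 kcal/mol in eight of ten; this step is among those counted and lies over that span. With a further step of this class in hand, its reaction energy at B3LYP-D3(BJ)/def2-SVP less 6.6 kcal/mol stands for the one at B3LYP-D3(BJ)/def2-TZVP, give or take 1.1 kcal/mol (how far that span reaches from its median); the margin tells how well the one level can stand in for the other in this class, not how accurate either is. Applied to this step, the rule turns 11.8 kcal/mol into 5.2 kcal/mol (less 6.6 kcal/mol); at B3LYP-D3(BJ)/def2-TZVP the calculation gives 6.1 kcal/mol, 0.9 kcal/mol away, inside the margin; a step beyond the span's end nearer the median can still lie inside the margin, which is the span's longer side.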